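What the forecaster had in hand was the drawing and the list of bonds that change, plus the level and the medium; it saw no number from the calculation. The step as drawn is `C[SiH:5](C)[C@H:4]1[CH:1]=[CH:9][CH:7]=[C:2]1C(F)(F)F>>C[SiH:5](C)[C@@:2]1(C(F)(F)F)[CH:4]=[CH:1][CH:9]=[CH:7]1`. As drawn, from left to right, this step is a [1,5]-sigmatropic shift of a silyl group around a cyclopentadiene ring.

Reading the drawing first. The ring has five members. The saturated ring carbon of the reactant is C4, which carries a hydrogen and the dimethylsilyl group. The double bonds of the reactant lie at C1-C9 and C2-C7. The trifluoromethyl group stands on C2, and C2 is bonded directly to C4. Si5-C2 forms and Si5-C4 breaks. C4-C1 rises to a double bond, and C7-C9 rises to a double bond. C2-C7 drops to a single bond, and C9-C1 drops to a single bond. In the product, C2 is the saturated ring carbon, bearing silicon and the trifluoromethyl group.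

The forecaster pictured silicon sitting over the C4-C2 edge in a three-center bridge with two partial bonds of comparable length. It reasoned that the long, polarizable silicon-carbon bond would let silicon hold such a bridging arrangement. It argued that the trifluoromethyl group on C2 should draw density from the framework that must donate into silicon, and that this should raise the barrier relative to an unsubstituted ring. From these structures one would expect two silicon-carbon distances close to each other and a central transition state. The forecaster guessed a value for each partial bond and one for the barrier.

Now the calculation, beginning with where silicon stands. The walk starts from an Si5-C4 distance of 1.95 Å at the reactant end of the path. The optimised structure then has an Si5-C4 distance of 2.20 Å at the transition state. The forecast of 2.26 Å for Si5-C4 came out 0.06 Å too long, which counts as a hit. The incoming bond comes with an Si5-C2 distance of 2.23 Å. The forecast of 2.22 Å for Si5-C2 came out 0.01 Å too short, which counts as a hit. The walk ends with an Si5-C2 distance of 1.96 Å at the product end of the path.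

Next, the atoms of the bridge. By bond order is meant the Wiberg bond order in the IAO basis, by charge the IAO charge, at B3LYP-D3(BJ)/def2-SVP. Silicon shows a charge of 0.97 e on Si5 at the reactant end of the path and a charge of 1.00 e on Si5 at the transition state. The atom it leaves, C4, has a charge of -0.36 e on C4 at the reactant end of the path and a charge of -0.25 e on C4 at the transition state. The atom it reaches, C2, has a charge of -0.08 e on C2 at the reactant end of the path and a charge of -0.16 e on C2 at the transition state.

How high is the climb? The level is ωB97M-V/def2-TZVP//B3LYP-D3(BJ)/def2-SVP in the gas phase and the energies are given in free energy (harmonic, 1 atm), unless something else is named; a barrier is counted from the minimum at the reactant end of the path. For the two ends of the path there is a reaction energy in free energy (harmonic, 1 atm) between the minima at the two ends of the path at ωB97M-V/def2-TZVP//B3LYP-D3(BJ)/def2-SVP in the gas phase that comes to 1.7 kcal/mol. The barrier in free energy (harmonic, 1 atm) above the minimum at the reactant end of the path in the gas phase, always with the saddle point and the minima on both sides as optimised at B3LYP-D3(BJ)/def2-SVP, comes to 16.5 kcal/mol at B3LYP-D3(BJ)/def2-SVP, 16.6 kcal/mol at B3LYP-D3(BJ)/def2-TZVP, 17.1 kcal/mol at ωB97X-D/6-311+G(d,p), 16.7 kcal/mol at ωB97X-D/def2-SVP and 14.9 kcal/mol at ωB97M-V/def2-TZVP. The blind forecast of 18.0 kcal/mol for the barrier in free energy (harmonic, 1 atm) above the minimum at the reactant end of the path at ωB97M-V/def2-TZVP//B3LYP-D3(BJ)/def2-SVP in the gas phase came out 3.1 kcal/mol too high.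

Back to the bonds. The bridge has a bond order of 0.36 for Si5-C2 at the transition state and a bond order of 0.39 for Si5-C4. Around the ring, the two bonds bound for double-bond character show a bond order of 1.36 for C4-C1 and a bond order of 1.45 for C7-C9. The two bound for single bonds show a bond order of 1.32 for C2-C7 and a bond order of 1.43 for C9-C1. Along the path the bonds change in one stage.

How far have the silicon bonds come? Si5-C2 has covered 48% of the way to its product bond order at the transition state, and Si5-C4 has covered 50% of the way to its product bond order. On average the two forming and breaking bonds stand at 49% of their change in bond order. The blind forecast that the transition state would be central holds: this is a central transition state.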